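I start with what the forecaster could see. It saw the structures, the bonds that change, the level, the medium and the question. It saw no number of the calculation.

Here is the step as drawn: `C[C:1]#[N+:6][CH2-:4].C/[CH:3]=[CH:8]\C1OCCO1>>C[C:1]1=[N:6][CH2:4][C@H:8](C2OCCO2)[C@@H:3]1C`. The step drawn here, read from left to right, is a 1,3-dipolar cycloaddition of a nitrile ylide to an alkene. Partner A is `[CH2-:4][N+:6]#[C:1]C`, which bears C1, C4 and N6, and partner B is `C/[CH:3]=[CH:8]\C1OCCO1`, which bears C3 and C8.

I read the labels. C1 carries a methyl group and is bound to N6. N6 is bound to C4, the methylene end. C3 carries a methyl group. C8 carries the dioxolane ring. C3 and C8 share the double bond. C1-C3 forms. C4-C8 forms. C3-C8 drops to a single bond. C1-N6 drops from a triple to a double bond. The new ring of the product has five members.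

Now I follow the forecaster. The forecaster judged the ylide to be highly nucleophilic and poorly stabilised. It reasoned that even an unactivated alkene would react over a low barrier. The forecaster thought the methyl group on C3 was weakly donating and the acetal on C8 only mildly withdrawing. It concluded that the orbital match would be unremarkable. The barrier should therefore stand above that of a bare alkene, and it should stay below anything that needs strong activation.

The forecaster pictured C4 as the softer nucleophilic end, with the larger coefficient in the occupied orbital, probably mistakenly, since in such a nitrile ylide that end is usually the nitrile carbon, C1. It reasoned that the acetal made C8 the slightly more electrophilic alkene carbon, probably also mistakenly, since a withdrawing group on C8 would, if anything, give that role to the far carbon, C3. On the forecaster's premises, C4 should reach toward C8, and C4-C8 should be the shorter forming bond at the saddle point. C1-C3 would trail as the longer one. The forecaster concluded that the saddle point should come early, since the ylide was so reactive and the step so exothermic. Both forming bonds should still be long there.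

Now the calculation. I want the climb to the saddle point. Unless the sentence names something else, read every energy as electronic energy at ωB97M-V/def2-TZVP on geometries from B3LYP-D3(BJ)/def2-SVP in the gas phase and every barrier as measured from the complex of the two partners. The calculation gives the step a barrier of 9.4 kcal/mol at ωB97M-V/def2-TZVP//B3LYP-D3(BJ)/def2-SVP in the gas phase, in electronic energy, above the complex of the two partners. The blind forecast of 13.0 kcal/mol for the barrier in electronic energy above the complex of the two partners at ωB97M-V/def2-TZVP//B3LYP-D3(BJ)/def2-SVP in the gas phase lies 3.6 kcal/mol over the calculated value. Next comes a reaction energy of -75.9 kcal/mol at ωB97M-V/def2-TZVP//B3LYP-D3(BJ)/def2-SVP in the gas phase, in electronic energy, between the minima at the two ends of the path.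

I ask what each partner pays to take up its shape at the saddle point. The electronic distortion energy of partner A at B3LYP-D3(BJ)/def2-SVP in the gas phase, 9.5 kcal/mol, is larger than that of partner B, 4.6 kcal/mol. Against that cost stands an electronic interaction energy of -12.1 kcal/mol between the two distorted partners at the transition state at B3LYP-D3(BJ)/def2-SVP in the gas phase.

I turn to the forming bonds, one at a time. The optimised structure has a C1-C3 distance of 2.44 Å at the transition state. The forecast of 2.55 Å for C1-C3 is 0.11 Å longer than the calculated value and counts as a hit. The other forming bond shows a C4-C8 distance of 2.53 Å. The forecast of 2.20 Å for C4-C8 is 0.33 Å shorter than the calculated value. The guess that C4-C8 would be the shorter forming bond does not hold: C1-C3 is the shorter one. The product end of the path has a C1-C3 distance of 1.53 Å at the product end of the path and a C4-C8 distance of 1.55 Å.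

Now I need bond orders and charges. The bond orders are of Wiberg's kind, in the IAO basis and the charges are IAO charges, at B3LYP-D3(BJ)/def2-SVP. The saddle point shows a bond order of 0.23 for C1-C3 at the transition state and a bond order of 0.21 for C4-C8. The old double bond stands at a bond order of 1.66 for C3-C8. The two forming bonds have made 22% of their change in bond order on average. Between the partners, partner A has given up 0.12 e of charge at the transition state, and partner B has taken up 0.12 e of charge at the transition state. The path runs in one stage, with a synchronicity of 0.96 at the transition state.

That leaves the place of the saddle point on the path. The blind forecast that the transition state would be early holds: the saddle point is early.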